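What could the forecaster see, and what could it not? It had the drawn structures, the bonds that change, the level and the medium. It had no number from the calculation. The step it saw is `CC(C)[N:8](CC[C@](c1ccccn1)(CC(C)(C)C)C(=O)N)C(C)C.[CH3:7][Br:5]>>[C@@](c1ncccc1)(CC(C)(C)C)(C(N)=O)CC[N+:8]([CH3:7])(C(C)C)C(C)C.[Br-:5]`. The step is a halide displacement at carbon by a tertiary amine.

Which atoms are involved? N8 carries two isopropyl groups and a two-carbon chain to a quaternary carbon, and that carbon bears a primary amide group and a pyridine ring. C7 is the methyl carbon of the bromomethane. One bond forms, N8-C7, and one breaks, C7-Br5.

How high should the barrier be? The forecaster reasoned that two neutral molecules would give a cation and an anion. The forecaster thought that only the molecule itself could support those growing charges. The forecaster judged that the two isopropyl groups would make N8 a poor nucleophile. The forecaster expected relief from the primary amide group: its two hydrogens on nitrogen could reach around to the departing bromide and lower the barrier. The forecaster reasoned that joining two molecules and holding the chain in place would add free energy on top of the electronic barrier.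

How long should the two changing bonds be? The forecaster expected C7-Br5 to be stretched beyond its normal length. The forecaster pictured a late transition state. The forecaster reasoned that the isopropyl groups would keep N8-C7 somewhat longer than in a smaller amine.

Now to the calculation, and to the height of the barrier. A neural network potential named OrbMol v2 gave both geometries and energies. Gas-phase free energy (low modes treated after Grimme, 298 K, 1 atm) is meant, counted from the separate molecules, if nothing else is said. The two reactants face a barrier of 37.0 kcal/mol. The blind forecast of 31.0 kcal/mol for the barrier lies 6.0 kcal/mol under the calculated value. The barrier comes from one starting conformer.

How far have the two bonds changed at the transition state? GFN2-xTB gave both the charges and the Wiberg bond orders. The calculation assigns a bond order of 0.34 for N8-C7 in the transition state and a bond order of 0.59 for C7-Br5. By these bond orders, the transition state lies earlier than the late one that the forecaster pictured.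

What are the lengths of the bond that forms? The optimised saddle point shows N8-C7 of length 2.04 Å at the saddle. The guess of 2.08 Å for N8-C7 is 0.04 Å longer than the calculated value. The product side shows N8-C7 at 1.50 Å at the path's end.

And the bond that breaks? The reactant side shows C7-Br5 at 1.94 Å at the start of the path, and the saddle point has C7-Br5 at 2.44 Å at the transition state. The guess of 2.50 Å for C7-Br5 is 0.06 Å longer than the calculated value. The potential aims to copy ωB97M-V in def2-TZVPD.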